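`C[C:6](C)=[S+:8][O-:3].C[C:9]#[CH:2]`

Five atoms make up the ring in which the bonds change: C6, S8, O3, C9 and C2. Read the drawing before believing it: `C[C:6](C)=[S+:8][O-:3].C[C:9]#[CH:2]>>C[C:6]1(C)[S:8][O:3][C:9](C)=[CH:2]1`.

As drawn, from left to right, this step is a 1,3-dipolar cycloaddition of a sulfine (a thiocarbonyl oxide) to an alkyne.

On the left stand two separate molecules. In the sulfine, C6 carries two methyl groups and is drawn double to S8; S8 bears the formal plus charge and O3, joined to it, the formal minus charge. In the alkyne, C9 carries a methyl group and is drawn triple to C2, which bears one hydrogen. On the right those five atoms close a single ring, with C6 joined to S8 and C2, and C9 joined to O3 and C2; the formal charges are gone. The methyl groups on C6 and on C9 stand on both sides of the arrow.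

Two bonds form: C6-C2 and O3-C9. C6 meets the hydrogen-bearing C2, and O3 meets the methyl-bearing C9. C6-S8 drops to a single bond. C2-C9 is drawn triple on the left and double on the right. S8-O3 is drawn single on both sides.

So much the drawing gives; the rest has to come from the calculation. Terms come next. Barriers are counted from the complex of the two partners; unless something else is named they are given in electronic energy, in the gas phase, at B3LYP-D3(BJ)/def2-SVP. Likewise, bond orders are Wiberg bond orders in the IAO basis. The path has a single stage.

Take C6 and C2, then O3 and C9: how far apart do they stand, and at what energy? 4% into the stretch of the path in which the bonds change, the electronic energy at B3LYP-D3(BJ)/def2-SVP in the gas phase stands at 12.9 kcal/mol above the complex of the two partners; C6-C2 is 2.55 Å long (bond order 0.07), O3-C9 is 2.56 Å long (0.06).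

Where does the transition state lie? The transition state comes at 35% of the stretch of the path in which the bonds change.

How far have the two forming bonds come there in bond order? The two forming bonds have made 30% of their change in bond order at the transition state, on average: by that measure (under 40% early, over 60% late) it is early; where it lies on the way, in per cent of the stretch, is another measure.

How high is that saddle point? The climb to it comes out as a 21.7 kcal/mol barrier in electronic energy above the complex of the two partners at B3LYP-D3(BJ)/def2-SVP in the gas phase, and a second level of theory gives a 28.4 kcal/mol barrier in electronic energy above the complex of the two partners at ωB97M-V/def2-TZVP//B3LYP-D3(BJ)/def2-SVP in the gas phase.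

Past the saddle point, what do C6-C2 and O3-C9 show? 50% into the stretch of the path in which the bonds change, the electronic energy at B3LYP-D3(BJ)/def2-SVP in the gas phase stands at 17.0 kcal/mol above the complex of the two partners; C6-C2 is 1.95 Å long (bond order 0.62), O3-C9 is 2.10 Å long (0.45).

The point at 50% of that stretch is not the path's end: its energy stands 69.2 kcal/mol above the minimum at the product end of the path. The whole step comes to a -52.2 kcal/mol reaction energy in electronic energy between the minima at the two ends of the path at B3LYP-D3(BJ)/def2-SVP in the gas phase. Oxidised sulfur needs a larger basis than def2-SVP. This step's reaction energy is better taken from ωB97M-V/def2-TZVP, which on the same geometries gives -44.0 kcal/mol.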